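My notes, starting with who sits where on the drawing: `CC[C@@]1(C(=O)OC)C[C@@H:5]2[CH:9]=[N:1][C@@:6]1(C)[N:8]=[N:3]2>>CC[C@@]1(C(=O)OC)C[CH:5]=[CH:9][N:1]=[C:6]1C.[N:3]#[N:8]`. The step drawn here, read from left to right, is a retro-Diels-Alder loss of dinitrogen from the bicyclic adduct of an azine and an alkene. C6 is a bridgehead carbon carrying a methyl group, N1, N8 and a ring carbon. That ring carbon is quaternary, with an ethyl group and a methyl ester group on it. C5, the other bridgehead, carries one hydrogen, N3, C9 and a methylene group, and the methylene group links it to the quaternary carbon. Three two-atom bridges span C5 and C6: N3 and N8 joined by a double bond, C9 and N1 joined by a double bond with one hydrogen on C9, and the pair of the methylene group and the quaternary carbon. Any two of these bridges, along with C5 and C6, make a six-membered ring. Two bonds break: C6-N8 and N3-C5. N3 and N8 leave as dinitrogen, `[N:3]#[N:8]`, and N8-N3 rises to a triple bond. The other product is the monocyclic six-membered ring `CC[C@@]1(C(=O)OC)C[CH:5]=[CH:9][N:1]=[C:6]1C`. In it, C5-C9 rises to a double bond, C9-N1 drops to a single bond and C6-N1 rises to a double bond. C5 and C9 now each bear one hydrogen, and C6 bears its methyl group and the quaternary carbon beside N1. C5 and C6 carry stereo marks on the left of the drawing alone. On geometries from B3LYP-D3(BJ)/def2-SVP throughout: electronic energies in the gas phase, with barriers from the reactant at its lowest located minimum. Between M06-2X/def2-TZVP and ωB97M-V/def2-TZVP this step's barrier moves by +1.5 kcal/mol: from 9.1 kcal/mol to 10.6 kcal/mol. For that change the class's median is +1.3 kcal/mol over 376 steps computed alike; eight of ten lie between +1.2 kcal/mol and +1.5 kcal/mol; this step lies at the upper edge of that span. What carries over to a next step computed alike is the barrier at M06-2X/def2-TZVP plus the class's median, with an allowance of 0.2 kcal/mol, as an estimate of the barrier at ωB97M-V/def2-TZVP: in the class itself that held for eight of ten or more of the steps. For this step the sum of 9.1 kcal/mol and the median is 10.4 kcal/mol; the barrier at ωB97M-V/def2-TZVP is 10.6 kcal/mol, 0.2 kcal/mol away, within the allowance; without the median the distance is 1.5 kcal/mol. This step belongs to the 376 steps counted.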